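`O=Cc1[nH]c[n:3][cH:5]1`

Question: how high is the barrier for moving H5 from C5 to N3 in `O=Cc1[cH:5][n:3]c[nH]1`, as estimated from related reactions, and how does that estimate stand beside the calculation for the molecule itself?

Two bonds change in this reaction: C5-H5 breaks and N3-H5 forms. Which other reactions change the same two bonds, and what can their numbers say about this one? The drawings come ahead of that question. The reactant `O=Cc1[nH]c[n:3][cH:5]1` is a ring of five atoms that holds two nitrogen atoms and bears a formyl group. One of the nitrogen atoms already carries a hydrogen; the other, N3, carries none. C5 is a ring carbon, bonded directly to N3, and it holds H5. In the product `O=Cc1[nH][cH+][nH:3][c-:5]1` the hydrogen stands on N3, C5 is drawn with a negative formal charge, and the carbon between the two nitrogen atoms is drawn with a positive one. The hydrogen passes between two atoms that are bonded to one another, so the reacting atoms N3, C5 and H5 form a ring of three atoms at the transition state.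

Now the related reactions. The members of the class share this much: N3-H5 forms, and C5-H5 breaks, from one reactant molecule, in the data set of Grambow, Pattanaik and Green, computed anew at B3LYP-D3(BJ)/def2-SVP. Nothing else is shared by rule. The numbers of the class are counted over 52 of the reactions of this class from the data set of Grambow, Pattanaik and Green that we have computed anew, drawn by lot, each with a path of our own that joins its two ends.

How stretched is the breaking bond at the saddle points counted there? They show a median C5-H5 length of 1.39 Å at the transition states of the class, and beside it a 90th-percentile C5-H5 length of 1.57 Å. What do these collected lengths say for the present molecule? For the breaking bond, the class card's estimate of 1.39 Å for C5-H5 at the transition state, made without this reaction, came out 0.03 Å too long. For the forming bond, the class card's estimate of 1.18 Å for N3-H5 at the transition state, made without this reaction, came out exactly right. The optimised saddle point of this reaction itself has lengths of 1.18 Å for N3-H5 and 1.36 Å for C5-H5 at the transition state. As for its place along the path, the transition state is central.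

The energies come next, and they need a convention: the level is ωB97M-V/def2-TZVP//B3LYP-D3(BJ)/def2-SVP in the gas phase and the energies are given in electronic energy, unless something else is named; a barrier is counted from the minimum at the reactant end of the path. What is the anchor? The collected barriers yield a median barrier of the class of 69.9 kcal/mol in electronic energy above the minimum at the reactant end of the path. Toward the bottom of the spread lies a 10th-percentile barrier of the class of 63.2 kcal/mol. The reaction energies counted alongside have a median reaction energy of the class of 50.1 kcal/mol in electronic energy.

How does a number of this kind serve for the molecule at hand? In the comparison with the calculation, the class card's estimate of 69.8 kcal/mol for the barrier in electronic energy above the minimum at the reactant end of the path at ωB97M-V/def2-TZVP//B3LYP-D3(BJ)/def2-SVP in the gas phase, made without this reaction, came out 15.7 kcal/mol too low. How reliable is such a procedure over the counted reactions? Its test yields a mean absolute error of 6.9 kcal/mol for the card's own estimate of the barrier in electronic energy (the median of the other members), each member left out in turn. In the same test, for 13% of the members the left-out estimate lies within two kcal/mol of the calculated barrier.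

What remains is the answer for the molecule itself, from its own path. The two ends of that path are separated by a reaction energy of 40.4 kcal/mol in electronic energy between the minima at the two ends of the path at ωB97M-V/def2-TZVP//B3LYP-D3(BJ)/def2-SVP in the gas phase. For the shift of H5 from C5 to N3 the calculation finds a barrier of 85.5 kcal/mol in electronic energy above the minimum at the reactant end of the path at ωB97M-V/def2-TZVP//B3LYP-D3(BJ)/def2-SVP in the gas phase.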